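`C[C@@H:3]1[CH2:7][C:9](c2c(F)c(F)c(F)c(F)c2F)=[N:1]1>>C/[CH:3]=[N:1]/[C:9](c1c(F)c(F)c(F)c(F)c1F)=[CH2:7]`

`C[C@@H:3]1[CH2:7][C:9](Cl)=[N:1]1>>C/[CH:3]=[N:1]/[C:9](Cl)=[CH2:7]`

One class holds both reactions shown: taken from left to right as drawn, either one is a four-electron ring opening of a 1-azetine.

The single change between the two structures is the group on C9: the pentafluorophenyl member has a pentafluorophenyl ring there, bonded through one ring carbon, with a fluorine atom on each of the other five ring carbons, and the chloro member has a chlorine atom. The left-hand side of each reaction is a four-membered ring of one nitrogen and three carbon atoms. In this ring N1 is bonded to C3 and C9, C7 is a methylene carbon between C3 and C9, and C3 is a stereocentre bearing a methyl group. The right-hand side of each reaction is an open chain with the atoms in the sequence C3, N1, C9, C7, in which C7 is a terminal methylene carbon and C3 is no stereocentre. The bond changes are the same in both members. C7-C3 breaks, so the ring is open. N1-C3 rises to a double bond, C7-C9 rises to a double bond, and C9-N1 drops to a single bond. No pair of atoms unbonded on the left-hand side is bonded on the right-hand side. On each side the changed group stands directly on C9, an atom whose bonds change, and C9 is bonded to C7, one end of the broken bond.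

Structures are not part of the comparison: reactants and products are the gas-phase ones in both media; either member's reaction energy is a difference between the reactant and the product, each at its lowest located minimum: right-hand side less left-hand side; what is compared throughout is the electronic reaction energy at B3LYP-D3(BJ)/def2-SVP; lower means more negative or less positive, and a lower member is named only where the two differ by more than 1.0 kcal/mol.

In the gas phase the pentafluorophenyl member shows a reaction energy of -5.0 kcal/mol, the chloro member one of -7.9 kcal/mol, so that the chloro member lies 2.9 kcal/mol lower.

In a conductor-like polarizable continuum model of toluene the reaction energy of the pentafluorophenyl member is -4.6 kcal/mol and that of the chloro member -7.3 kcal/mol: a difference of 2.7 kcal/mol, and the chloro member lies lower.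

The difference, the chloro member's reaction energy less the pentafluorophenyl member's, is what a formal exchange would cost or give: the chloro member's reaction forwards together with the pentafluorophenyl member's backwards.

On going from the gas phase to the conductor-like model of toluene the reaction energy of the pentafluorophenyl member shifts by +0.4 kcal/mol, the one of the chloro member by +0.6 kcal/mol; the difference was -2.9 kcal/mol and becomes -2.7 kcal/mol: a change of 0.2 kcal/mol.

From 264 reactions of this class 313 pairs were formed and counted: a reaction energy shifts by 0.5 kcal/mol in the median, a difference by 0.2 kcal/mol (sizes only); eight in ten differences change by 0.5 kcal/mol at most; 232 pairs can be ranked in the gas phase, and in the conductor-like model of toluene the ranking is unchanged in 225, reversed in none and lost, as too close, in 7; the pairs counted for the class include this pair.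

In the case of one more pair from this class, no correction is applied: the difference in the gas phase is taken over in the conductor-like model of toluene, and eight times out of ten that misses by 0.5 kcal/mol or less; the lower member stays the lower in 225 of 232 pairs that can be ranked; one reaction energy alone shifts by 0.5 kcal/mol in the median, at least double the 0.2 kcal/mol of a difference; the accuracy of the continuum model is not what these counts test.

Carried over unchanged, this pair's difference would be off by 0.2 kcal/mol, within the 0.5 kcal/mol allowed; the chloro member stays the lower member, in the gas phase and in the conductor-like model of toluene.

How often such an estimate holds was counted on some computed cases of the class; for further cases it may hold less often.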